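On seeing `[C@H]1([C:4](C(OC1)=O)=[CH2:3])CCOC(Nc1ccc(Cl)cc1)=O.C[N:2]([CH2:9])C>>[CH2:9]([N:2](C)C)[CH2:3][C:4]1C(=O)OC[C@@H]1CCOC(Nc1ccc(Cl)cc1)=O`, the forecaster reasoned that C9 of the dimethylaminomethyl radical should attack C3, the unsubstituted methylene end of the alkene. The step is an attack of a carbon radical at the methylene carbon of an alkene that bears a carbonyl group. The substrate is a lactone whose ring atom C4 carries C3 as an exocyclic methylene group. The neighbouring ring carbon bears a two-carbon chain that ends in an aryl carbamate. The dimethylaminomethyl radical has its unpaired electron on C9, which is bonded to N2, and N2 carries two methyl groups. As drawn, C3-C9 forms and C3-C4 becomes single, and the product carries the radical centre on C4.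

The forecaster reasoned that the new radical on C4 would be tertiary and delocalised into the ester group, so the step should be clearly exothermic. It reasoned that the lone pair on N2 should lift the singly occupied orbital at C9 and make the radical strongly nucleophilic. The alkene was expected to be electron-poor, and charge transfer from the radical should stabilise the transition state. Approach to C3, with only hydrogens on it, was expected to be easy. The forecaster concluded that the electronic barrier should be very small relative to separated partners. It reasoned that counting from the bound partners should add some height, and that freezing the soft intermolecular modes should add an entropic penalty. The forecaster expected an early transition state with a long forming bond, and it reasoned that polar stabilisation should let the partners interact at a considerable distance.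

Both geometries and energies come from OrbMol v2 (a neural network potential). Barriers count from the partners' complex, as gas-phase free energy (Grimme's treatment of low modes, 298 K, 1 atm). For the step as a whole, the computation yields a -17.1 kcal/mol reaction energy, between the path's two minima. Between the two sides stands a 2.6 kcal/mol barrier. The blind forecast of 6.0 kcal/mol for the barrier turned out 3.4 kcal/mol too high. Just one starting arrangement and conformer of the partners was followed.

Now the geometries. The reactants show C3-C4 at 1.32 Å at the reactant end and an N2-C9 distance of 1.37 Å in the path's first minimum. The optimised product has C3-C9 at 1.56 Å at the product end, a C3-C4 distance of 1.48 Å at the end of the path and an N2-C9 distance of 1.44 Å at the end of the path. The saddle point has C3-C4 measuring 1.35 Å in the transition state and an N2-C9 distance of 1.36 Å in the transition structure. For the new bond, the same structure shows C3-C9 at 2.49 Å at the saddle. The forecast of 2.40 Å for C3-C9 lay 0.09 Å too short. The potential aims to copy ωB97M-V in def2-TZVPD.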